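Which bonds change when `CC[C@H]1[C@H](C)[C@H:5]2[N:8]=[N:9][C@:1]1(C)[N:3]=[N:7]2` loses dinitrogen, how high is the barrier, and how does the path run?

C1 is a ring carbon that bears a methyl group and is bonded to N3 and N9. C5 bears a hydrogen and is bonded to N7 and N8. Two azo bridges span these carbons, one made of N3 and N7, the other of N8 and N9. Next to C1 stands the ring carbon with the ethyl group, and next to C5 stands the ring carbon with the second methyl group. Those two carbons are bonded to each other. Comparing the two sides of the reaction, C1-N9 and N8-C5 break, and no new bond forms between separate atoms. The N9-N8 unit leaves as `N#N`. The remaining ring is `CC[C@@H]1[C:1](C)=[N:3][N:7]=[CH:5][C@H]1C`. In that ring C1-N3 rises to a double bond, C5-N7 rises to a double bond and N7-N3 drops to a single bond. The ethyl group and both methyl groups stay where they are drawn.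

From these structures one would expect a large driving force, since the products should gain a triple bond and a conjugated ring. The forecaster reasoned that loss of nitrogen should be easy here, with a barrier below those of simple saturated azo compounds. The forecaster argued that C1 should stabilise developing electron deficiency or radical character better than C5. It expected C1-N9 to lengthen first and N8-C5 to follow. The forecaster judged that this asynchrony should be moderate, so that the path should pass through one transition state in a single stage. A strongly exothermic step should have a transition state that looks like the reactant. The forecaster concluded that the transition state would be early.

The calculation now has to settle how these changes run along the path. For the numbers, what follows is electronic energy at B3LYP-D3(BJ)/def2-SVP in the gas phase wherever nothing else is named, with each barrier counted from the minimum at the reactant end of the path. Throughout, the charges are IAO charges and the bond orders are of Wiberg's kind, in the IAO basis.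

The pair of carbon-nitrogen bonds holding the N9-N8 unit is the thing to watch. At 1% of the stretch of the path in which the bonds change the electronic energy at B3LYP-D3(BJ)/def2-SVP in the gas phase is 1.7 kcal/mol above the minimum at the reactant end of the path, with C1-N9 at 1.54 Å (bond order 0.90), N8-C5 at 1.51 Å (0.93).

Where does the transition state lie? The transition state comes at 31% of the stretch of the path in which the bonds change. The step has a 10.2 kcal/mol barrier in electronic energy above the minimum at the reactant end of the path at B3LYP-D3(BJ)/def2-SVP in the gas phase, beside a 13.1 kcal/mol barrier in electronic energy above the minimum at the reactant end of the path at ωB97M-V/def2-TZVP//B3LYP-D3(BJ)/def2-SVP in the gas phase. On the height of the climb, the blind forecast of 25.0 kcal/mol for the barrier in electronic energy above the minimum at the reactant end of the path at B3LYP-D3(BJ)/def2-SVP in the gas phase lies 14.8 kcal/mol over the calculated value. The blind forecast that the transition state would be early does not hold: judged by how far the bond changes have come, the transition state is central.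

Does one of the two breaking bonds move ahead of the other? At the transition state, C1-N9 and N8-C5 are about equally far along. Over the whole stretch, C1-N9 reaches half of its change at 34% of the stretch of the path in which the bonds change. Likewise, N8-C5 reaches half of its change at 36% of that stretch. The blind forecast that C1-N9 would change before N8-C5 along the path does not hold: along the path C1-N9 and N8-C5 change together.

Toward the product end, the same pair of bonds is the place to look again. At 77% of the stretch of the path in which the bonds change the electronic energy at B3LYP-D3(BJ)/def2-SVP in the gas phase is 9.7 kcal/mol below the minimum at the reactant end of the path, with C1-N9 at 2.29 Å (bond order 0.10), N8-C5 at 2.27 Å (0.11). For the form of the path as a whole, the blind forecast that the path would run in one stage holds: along the path the bonds change in one stage.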